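At the reactant end of the path, before any bond has started to change, the system is a single neutral molecule, `COc1ccc(-c2noc(=O)o2)o1`. The reaction as drawn, with its reacting atoms labelled, is `COc1cc[c:6](-[c:1]2[n:7][o:9][c:2](=O)[o:8]2)o1>>COc1cc[c:6]([N:7]=[C:1]=[O:8])o1.O=[C:2]=[O:9]`. As drawn, from left to right, this step is a loss of carbon dioxide from a dioxazolone to an isocyanate (the Lossen type).

The reactant consists of two five-membered rings joined by one carbon-carbon single bond, C6-C1. One ring is a furan, with four carbons and one oxygen. The other is the dioxazolone ring, which runs from C1 to N7, O9, C2 and O8 and back to C1. In this ring C1 is joined to N7 by a double bond, and C2 bears a carbonyl oxygen outside the ring. C1 has three neighbours: C6, N7 and O8. N7 carries no group of its own and is bonded only to C1 and O9. C6 is the furan carbon next to the furan oxygen, and its other ring neighbour is a carbon bearing hydrogen. A methoxy group stands on the carbon at the other side of the furan oxygen, so that oxygen lies between C6 and the methoxy-bearing carbon.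

Reading from left to right, the furan ring changes its point of attachment. C6-N7 forms and C6-C1 breaks, so C6 passes from carbon to nitrogen while keeping its two ring neighbours. In the same step N7-O9 breaks and C2-O8 breaks, and these two cuts divide the dioxazolone ring into two fragments. One bond therefore forms and three break. The fragment containing N7, C1 and O8 stays on the furan: C1-O8 rises to a double bond, and C1 then stands between N7 and O8 in the isocyanate `COc1ccc(N=C=O)o1`. The other fragment contains C2, O9 and the carbonyl oxygen: O9-C2 rises to a double bond, and this fragment departs as carbon dioxide, `O=C=O`. The methoxy group and the bonds of the furan ring appear in neither list of changing bonds, and they stand in the product as they stood in the reactant.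

Energies are electronic, at B3LYP-D3(BJ)/def2-SVP in the gas phase, counted from the minimum at the reactant end of the path; how far a bond has come means the share made of its change in Wiberg bond order between the path's two ends. 37.1 kcal/mol up to the saddle point, -44.9 kcal/mol from end to end of the path. The saddle point has C6-N7 at 2.06 Å (bond order 0.26), C6-C1 at 1.48 Å (bond order 0.92), N7-O9 at 1.97 Å (bond order 0.34) and C2-O8 at 1.86 Å (bond order 0.37). On the mean the four forming and breaking bonds have come 42% of their way at the saddle point; the 65 steps of its class computed alike show a median of 45%, eight of ten between 44% and 46%: this step lies under the lower end of that span. Cut in two at their median reaction energy, -46.0 kcal/mol, these steps stand so: the more downhill half has its saddle points at a median of 45%, the other half at 46%: within a point of each other: in this class the two halves do not part; this step is of the less downhill half. Three classes computed alike, in the order of their median reaction energies, each with that median and with the median of how far the bonds have come at its saddle points: this step's class, 65 steps: -46.0 kcal/mol, 45%; a ring closure of an alpha-diazoimine to a 1,2,3-triazole, 54 steps: -22.4 kcal/mol, 20%; a cheletropic loss of sulfur dioxide from a 3-sulfolene to a diene, 408 steps: +1.1 kcal/mol, 54%. In this step's class the bonds have come within one point of the class's median in eight of ten or more of the steps: so much to allow for on a next step of the class. At the more reliable ωB97M-V/def2-TZVP the median reaction energy for the cheletropic loss of sulfur dioxide from a 3-sulfolene to a diene would be about +14 kcal/mol in place of +1.1 kcal/mol.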